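`O=c1o[cH:6][cH:7][cH:8][c:9]1Cl.O=[N+]([O-])c1ccc([C:3]#[CH:4])cc1>>O=C1O[C@@H:6]2[CH:7]=[CH:8][C@@:9]1(Cl)[C:3](c1ccc([N+](=O)[O-])cc1)=[CH:4]2`

`O=c1o[cH:6][cH:7][cH:8][c:9]1F.O=[N+]([O-])c1ccc([C:3]#[CH:4])cc1>>O=C1O[C@@H:6]2[CH:7]=[CH:8][C@@:9]1(F)[C:3](c1ccc([N+](=O)[O-])cc1)=[CH:4]2`

The two reactions drawn here belong to one class: read from left to right, each is a Diels-Alder reaction of a 2-pyrone with an alkyne.

A single atom separates the two drawings: the chloro member has a chlorine atom on C9 of the pyrone, and the fluoro member has a fluorine atom there. The pyrone is a six-membered ring of five carbons and one oxygen. The ring oxygen is bonded to C6 on one side and to a carbonyl carbon on the other, and the chain of C6, C7, C8 and C9 runs round to that carbonyl carbon. The alkyne is the same in both members and is a terminal one: C4 carries a hydrogen, and C3 carries a para-nitrophenyl group. In both reactions two bonds form, C9-C3 and C6-C4, and no bond breaks. C3-C4, a triple bond in the alkyne, is a double bond in the product. In the pyrone, C7-C6 and C9-C8 drop to single bonds, and C8-C7 rises to a double bond. The halogen stands directly on C9, one of the two pyrone atoms that gain a new bond. Each product is a bridged bicyclic lactone with C6 and C9 as its bridgeheads. The carbon bearing the aryl group, C3, is bonded to the halogen-bearing bridgehead, and C4 is bonded to C6, which keeps its hydrogen and the ring oxygen.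

Two barriers that lie 1.0 kcal/mol or less apart count as too close to call; electronic energy and the gas phase apply to every barrier here; the zero of both barriers is the separated molecules; the geometries come from B3LYP-D3(BJ)/def2-SVP for both levels.

The chloro member's barrier stands at 24.2 kcal/mol and the fluoro member's at 23.8 kcal/mol at B3LYP/def2-SVP; the gap, 0.4 kcal/mol, is too close to call.

At B3LYP-D3(BJ)/def2-SVP the barrier is 12.3 kcal/mol for the chloro member and 13.7 kcal/mol for the fluoro member: the chloro member has the lower barrier, by 1.4 kcal/mol.

The chloro member's barrier moves by -11.9 kcal/mol from B3LYP/def2-SVP to B3LYP-D3(BJ)/def2-SVP, the fluoro member's by -10.1 kcal/mol; the gap, the fluoro member's barrier less the chloro member's, goes from -0.4 kcal/mol to +1.4 kcal/mol: a move of 1.8 kcal/mol.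

Taking the counted pairs of the class together, 533 pairs of 315 reactions, barriers move by 9.3 kcal/mol in the median, gaps by 0.9 kcal/mol, each taken without its sign; in eight of ten pairs the gap moves by 2.0 kcal/mol at most; the order that is called at B3LYP/def2-SVP, in 329 pairs, stands at B3LYP-D3(BJ)/def2-SVP in 238, is turned round in 6 and is too close to call in 85; the count takes in this pair too.

Where a further pair of the class comes in, the gap at B3LYP/def2-SVP stands for the gap at B3LYP-D3(BJ)/def2-SVP, give or take 2.0 kcal/mol in eight cases of ten; the barriers themselves move at least twice as far: 9.3 kcal/mol in the median against 0.9 kcal/mol; the 2.0 kcal/mol comes from the spread of the gaps' moves and says nothing of the error of either level.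

This pair's gap moves by 1.8 kcal/mol, within the allowance of 2.0 kcal/mol; at B3LYP/def2-SVP the two are too close to call; at B3LYP-D3(BJ)/def2-SVP the chloro member has the lower barrier.

How often such an estimate holds was counted on some computed cases of the class; for further cases it may hold less often.

On the same geometries the more reliable ωB97M-V/def2-TZVP gives barriers of 20.6 kcal/mol for the chloro member and 20.6 kcal/mol for the fluoro member. By those values the two barriers are too close to rank.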